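What can be read off before anything is computed? The dipole is `[CH:2]#[N+:7][NH-:5]`: C2 is a terminal carbon with one hydrogen, N7 in the middle carries the formal plus charge, and N5 at the other end carries one hydrogen and the formal minus charge. The partner is `COC(=O)C1=CC(=O)[CH:6]=[CH:4]C1=O`, a six-membered ring with two ring carbonyl groups. The bond that reacts is C4-C6, and each of these two carbons bears one hydrogen and a ring carbonyl. The carbonyl on C4 is joined to the ring carbon that bears the ester group. The carbonyl on C6 is joined to a ring carbon with a hydrogen.

What has to be known, then, is which end of the dipole goes to which carbon. Two bonds must form in either case, and there are two ways to pair them. On path 1, `[CH:2]#[N+:7][NH-:5].COC(=O)C1=CC(=O)[CH:6]=[CH:4]C1=O>>COC(=O)C1=CC(=O)[C@H:6]2[CH:2]=[N:7][NH:5][C@H:4]2C1=O`, C2-C6 forms and N5-C4 forms. On path 2, `[CH:2]#[N+:7][NH-:5].COC(=O)C1=CC(=O)[CH:6]=[CH:4]C1=O>>COC(=O)C1=CC(=O)[C@H:6]2[NH:5][N:7]=[CH:2][C@H:4]2C1=O`, C2-C4 forms and N5-C6 forms. C4-C6 drops to a single bond and C2-N7 drops from a triple to a double bond on either path, and either product has a new five-membered ring.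

What might decide the pairing? The forecaster reasoned that C2 would be the better nucleophile and would seek the more electrophilic carbon. It reasoned that the carbonyl on C4 would be the more electron-poor of the two, since the ester group would stand beside it. The forecaster expected that this carbonyl would pull most on the carbon beta to it, and that this carbon would be C6. It thought that C2 should bond to C6 and that N5 should close onto C4. The forecaster expected that path 1 would have the lower barrier.

Energies are given in electronic energy at ωB97M-V/def2-TZVP//B3LYP-D3(BJ)/def2-SVP in the gas phase and a barrier is counted from the separated molecules, unless something else is named. The blind forecast that path 1 would have the lower barrier does not hold: the barrier in electronic energy above the separated molecules at ωB97M-V/def2-TZVP//B3LYP-D3(BJ)/def2-SVP in the gas phase on path 1, -1.0 kcal/mol, and that on path 2, -0.5 kcal/mol, are about the same.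

What do the two saddle points look like? At each of them the reacting atoms form a ring of five atoms. For path 1, the optimised structure has C2-C6 at 2.21 Å and N5-C4 at 2.43 Å at the transition state of path 1. Its rival has C2-C4 at 2.28 Å and N5-C6 at 2.40 Å at the transition state of path 2.

How wide is the gap between the two barriers? The barrier in electronic energy above the separated molecules at ωB97M-V/def2-TZVP//B3LYP-D3(BJ)/def2-SVP in the gas phase of path 2 and that of path 1 lie 0.5 kcal/mol apart, which counts as about the same. Path 1 and path 2 lie too close to name a winner.

Where on the way to the products do the saddle points stand? The transition state is early in both paths. By bond order is meant the Wiberg bond order in the IAO basis, at B3LYP-D3(BJ)/def2-SVP. With that measure in hand, the next question is how far the new bonds have come, and here the mean share of their change in bond order that the two forming bonds have made at the transition state of path 1, 26%, and that at the transition state of path 2, 23%, are about the same. And the balance between the two forming bonds? The synchronicity at the transition state of path 2, 0.89, is larger than that at the transition state of path 1, 0.81.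

What of the two products, each measured against the same starting molecules? The reaction energy in electronic energy between the separate, relaxed molecules of the two sides at ωB97M-V/def2-TZVP//B3LYP-D3(BJ)/def2-SVP in the gas phase on path 2, -63.9 kcal/mol, is higher than that on path 1, -65.0 kcal/mol.

A sceptic asks for a second look at the barriers, and here the barrier in electronic energy above the separated molecules at B3LYP-D3(BJ)/def2-SVP in the gas phase on path 1, -5.3 kcal/mol, is lower than that on path 2, -3.9 kcal/mol.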